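The problem: `C#[C:3][C:4](N)=O.C/[CH:7]=[CH:2]\N>>C#[C:3][C@H:7](C)[C@H:2](N)[C:4](N)=O` is one step in which the alkynamide `C#[C:3][C:4](N)=O` and the enamine `C/[CH:7]=[CH:2]\N` give the single open-chain product `C#[C:3][C@H:7](C)[C@H:2](N)[C:4](N)=O`. How high is the barrier, and what are the lengths of C2-C4, C7-C3 and C4-C3 at the transition state? The RGD1 data set gives the saddle point and the energies: electronic energies at B3LYP-D3/TZVP in the gas phase, each side as the set optimised it, each molecule on its own. Ours, on the set's geometries, are the bond orders (Wiberg, IAO basis) and the IAO charges, at B3LYP-D3(BJ)/def2-SVP. The set assigned the saddle point to this reaction with a trained classifier, and it reports no path followed from it at a DFT level.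

Which bonds change? In the reactant C3, the inner alkyne carbon, is bonded to the carbonyl carbon C4. In the product C3 sits on the methyl-bearing C7 and C4 sits on the amine-bearing C2. So C2-C4 forms, C7-C3 forms and C4-C3 breaks. The drawn double bond C2-C7 drops to a single bond.

What kind of transition state is this? The four reacting carbons close a ring of four atoms at the saddle point.

What would one expect from the structures alone? The forecaster reasoned that C7 should push electron density toward C3. It reasoned, mistakenly, that C3 should take up that density because the carboxamide group draws on it; that group in fact makes the terminal alkyne carbon the electrophilic one. The forecaster therefore expected C7-C3 to be the shorter of the two forming contacts, and it expected C2-C4 to be somewhat longer. The forecaster thought that breaking a carbon-carbon single bond within a four-membered arrangement should be costly, so it expected a high barrier.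

What are the lengths? The optimised saddle point has 1.70 Å for C2-C4 and 1.98 Å for C7-C3 and 1.63 Å for C4-C3 at the transition state. The guess that C7-C3 would be the shorter forming contact did not hold. For the contact at the carbonyl carbon, the forecast of 2.20 Å for C2-C4 is 0.50 Å longer than the calculated value. The forecast of 2.10 Å for C7-C3 is 0.12 Å longer than the calculated value and counts as a hit.

How far has each bond come? In bond orders, C2-C4 has made 76% of its change in bond order, and C7-C3 has made 37% of its change in bond order. For the breaking bond, C4-C3 has made 27% of its change in bond order.

How high is the climb? The calculation gives a 77.4 kcal/mol barrier above the separate reactants. On that height: the blind forecast of 48.0 kcal/mol for the barrier lies 29.4 kcal/mol under the calculated value.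

Where does the product lie? The two sides differ by a reaction energy that comes to -24.9 kcal/mol. The way back meets a 102.3 kcal/mol reverse barrier above the product.

Answer: a barrier of 77.4 kcal/mol above the separate reactants at B3LYP-D3/TZVP; C2-C4 at 1.70 Å and C7-C3 at 1.98 Å and C4-C3 at 1.63 Å at the transition state.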